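Before trusting any number, ask what the drawing alone allows. The reaction as drawn is `CC(C)(C)c1cccc([CH:3]=[O+:9][BH3-:4])c1>>CC(C)(C)c1cccc([CH2:3][O:9][BH2:4])c1`. C3 carries one hydrogen and a benzene ring, and that ring bears a tert-butyl group in the meta position. O9 sits between C3 and B4, with a formal positive charge on O9 and a formal negative charge on B4. B4 carries three hydrogens, and H4 is one of them.

As drawn, from left to right, this step is a hydride shift from boron to carbon in the Lewis adduct of a borane and a carbonyl compound.

The drawing has H4-C3 form, B4-H4 break and C3-O9 drop to a single bond. What would that cost? The forecaster reasoned that H4 must reach C3 while B4 stays on O9, and that this tight transfer would cost energy. The forecaster expected boron on O9 to make C3 strongly electrophilic, and that should pay back part of the cost. The barrier should reflect the balance of the two. The forecaster argued that a new carbon-hydrogen bond and a strong boron-oxygen bond should repay the lost carbon-oxygen double bond and boron-hydrogen bond with a large release of energy. It thought that neutralising the formal charges on O9 and B4 would add to that drive.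

How high is the barrier, then, and in what sense of the word? What follows is electronic energy at ωB97M-V/def2-TZVP on geometries from B3LYP-D3(BJ)/def2-SVP in the gas phase wherever nothing else is named, with each barrier counted from the reactant at its lowest located minimum. The calculation finds a barrier in electronic energy above the reactant at its lowest located minimum at ωB97M-V/def2-TZVP//B3LYP-D3(BJ)/def2-SVP in the gas phase that comes to 14.0 kcal/mol. On that height, the blind forecast of 13.0 kcal/mol for the barrier in electronic energy above the reactant at its lowest located minimum at ωB97M-V/def2-TZVP//B3LYP-D3(BJ)/def2-SVP in the gas phase was 1.0 kcal/mol too low, which counts as a hit.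

Does this figure survive a change in the kind of energy? The vibrational correction brings a barrier in electronic energy with zero-point energy above the reactant at its lowest located minimum at ωB97M-V/def2-TZVP//B3LYP-D3(BJ)/def2-SVP in the gas phase that comes to 13.0 kcal/mol.

The enthalpy of activation is the enthalpy of the saddle point minus that of the reactant, which adds thermal and pressure-volume terms to the zero-point-corrected energy. For this step, the computed figure is a barrier in enthalpy above the reactant at its lowest located minimum at ωB97M-V/def2-TZVP//B3LYP-D3(BJ)/def2-SVP in the gas phase that comes to 12.7 kcal/mol. Going from electronic energy to enthalpy at B3LYP-D3(BJ)/def2-SVP in the gas phase lowers the barrier, counted from the reactant at its lowest located minimum, by 1.3 kcal/mol.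

What of free energy? The calculation yields a barrier in free energy (harmonic, 1 atm) above the reactant at its lowest located minimum at ωB97M-V/def2-TZVP//B3LYP-D3(BJ)/def2-SVP in the gas phase that comes to 13.4 kcal/mol. Going from electronic energy to free energy (harmonic, 1 atm) at B3LYP-D3(BJ)/def2-SVP in the gas phase moves the barrier, counted from the reactant at its lowest located minimum, by 0.6 kcal/mol, which counts as about the same. Do the low modes matter? Their treatment brings a barrier in free energy (low modes after Grimme, 1 atm) above the reactant at its lowest located minimum at ωB97M-V/def2-TZVP//B3LYP-D3(BJ)/def2-SVP in the gas phase that comes to 13.4 kcal/mol. And the standard state? Here the harmonic case comes as a barrier in free energy (harmonic, 1 M) above the reactant at its lowest located minimum at ωB97M-V/def2-TZVP//B3LYP-D3(BJ)/def2-SVP in the gas phase that comes to 13.4 kcal/mol. With both choices changed, the computed figure is a barrier in free energy (low modes after Grimme, 1 M) above the reactant at its lowest located minimum at ωB97M-V/def2-TZVP//B3LYP-D3(BJ)/def2-SVP in the gas phase that comes to 13.4 kcal/mol.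

What happens if the geometries stay and the method changes? With the saddle point and the minima on both sides kept as optimised at B3LYP-D3(BJ)/def2-SVP, the barrier in electronic energy above the reactant at its lowest located minimum in the gas phase comes to 16.1 kcal/mol at B3LYP-D3(BJ)/def2-SVP, 16.5 kcal/mol at B3LYP/6-31G(d), 14.3 kcal/mol at ωB97X-D/6-311+G(d,p) and 14.0 kcal/mol at ωB97M-V/def2-TZVP. Going from B3LYP-D3(BJ)/def2-SVP to B3LYP/6-31G(d)//B3LYP-D3(BJ)/def2-SVP, in electronic energy in the gas phase, moves the barrier, counted from the reactant at its lowest located minimum, by 0.4 kcal/mol, which counts as about the same. Going from B3LYP-D3(BJ)/def2-SVP to ωB97X-D/6-311+G(d,p)//B3LYP-D3(BJ)/def2-SVP, in electronic energy in the gas phase, lowers the barrier, counted from the reactant at its lowest located minimum, by 1.8 kcal/mol.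

Where does the step lead? The path ends with a -32.4 kcal/mol reaction energy in electronic energy between the minima at the two ends of the path at ωB97M-V/def2-TZVP//B3LYP-D3(BJ)/def2-SVP in the gas phase. The same two minima show a -29.7 kcal/mol reaction energy in electronic energy between the minima at the two ends of the path at B3LYP-D3(BJ)/def2-SVP in the gas phase. The two sides also have a -32.5 kcal/mol reaction energy in electronic energy between the separate, relaxed molecules of the two sides at ωB97M-V/def2-TZVP//B3LYP-D3(BJ)/def2-SVP in the gas phase. The blind forecast of -38.0 kcal/mol for the reaction energy in electronic energy between the separate, relaxed molecules of the two sides at ωB97M-V/def2-TZVP//B3LYP-D3(BJ)/def2-SVP in the gas phase was 5.5 kcal/mol too low.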